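On first sight of the two structures the forecaster pictured an ene-type reaction with a three-membered ring in the role of the ene component. In the terms used throughout this discussion, partner A is `O[NH:5][CH:6]1C[CH2:3]1`, which bears C3, H5, N5 and C6, and partner B is `[CH2:8]=[NH:7]`, which bears N7 and C8. The three-membered ring of partner A contains C3 and C6, and N5 on C6 carries H5 and a hydroxyl group. The drawn structures define the reorganisation: C3-C6 breaks, N5-H5 breaks, C8-C3 forms and N7-H5 forms, while C6-N5 rises to a double bond and C8-N7 drops to a single bond. H5, N5, C6, C3, C8 and N7 make up the ring of six atoms at the transition state. The small ring of partner A opens to a chain.

The forecaster reasoned that a carbon-carbon bond inside the small ring would have to break. It reasoned also that a new carbon-carbon bond would have to form at a weakly polarized carbon. The lone pair of the hydroxyl group was thought to push only weakly toward the forming double bond. The forecaster judged the unsubstituted carbon-nitrogen double bond to be a poor partner for this kind of reaction. The forecaster inferred from these costs what the barrier would be.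

For the geometry, the forecaster expected C3-C6 to be stretched beyond its normal length without being severed. N5-H5 should be elongated as well, on its way to transfer. The forecaster argued that a strongly exothermic step would push the transition state early, but it reasoned that the need to break the carbon-carbon bond before the new bonds gain strength would restore the balance. The forecaster concluded that the transition state would be central.

The energies can now be examined. The level is ωB97M-V/def2-TZVP//B3LYP-D3(BJ)/def2-SVP in the gas phase and the energies are given in electronic energy, unless something else is named; a barrier is counted from the complex of the two partners. For the step as a whole, the calculation gives a reaction energy of -37.5 kcal/mol in electronic energy between the minima at the two ends of the path at ωB97M-V/def2-TZVP//B3LYP-D3(BJ)/def2-SVP in the gas phase. Split by partner, the 51.9 kcal/mol of electronic energy to distort partner A, the 5.6 kcal/mol of electronic energy to distort partner B and the electronic interaction energy of -30.0 kcal/mol between them add up to the barrier of 27.5 kcal/mol in electronic energy above the separated molecules at B3LYP-D3(BJ)/def2-SVP in the gas phase. The climb itself comes out as a barrier in electronic energy above the complex of the two partners at ωB97M-V/def2-TZVP//B3LYP-D3(BJ)/def2-SVP in the gas phase that comes to 41.7 kcal/mol. The blind forecast of 30.0 kcal/mol for the barrier in electronic energy above the complex of the two partners at ωB97M-V/def2-TZVP//B3LYP-D3(BJ)/def2-SVP in the gas phase was 11.7 kcal/mol too low.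

The frontier orbitals of the two molecules offer a further measure of how they interact: the gap from the HOMO of partner A to the LUMO of partner B at B3LYP-D3(BJ)/def2-SVP, 5.7 eV, is smaller than the gap from the HOMO of partner B to the LUMO of partner A at B3LYP-D3(BJ)/def2-SVP, 8.7 eV.

Attention now passes to the ring bond. The path opens with C3-C6 measuring 1.51 Å at the reactant end of the path, and the saddle point has C3-C6 measuring 1.95 Å at the transition state. The forecast of 2.05 Å for C3-C6 was 0.10 Å too long, which counts as a hit.

The migrating hydrogen comes next. Its bond to the nitrogen of partner A begins as N5-H5 measuring 1.03 Å at the reactant end of the path, and the saddle point has N5-H5 measuring 1.27 Å at the transition state. The forecast of 1.25 Å for N5-H5 was 0.02 Å too short, which counts as a hit.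

On the bond-making side, the optimised structure has C8-C3 measuring 2.36 Å and N7-H5 measuring 1.28 Å. The finished bonds have C8-C3 measuring 1.53 Å at the product end of the path and N7-H5 measuring 1.02 Å.

Lengths alone leave open how the electrons have reorganised, and for that question charges are IAO charges and bond orders are Wiberg bond orders in the IAO basis, at B3LYP-D3(BJ)/def2-SVP. Between the two molecules, partner A has given up 0.05 e of charge at the transition state and partner B has taken up 0.05 e of charge at the transition state. The two links that stay intact through the step have a C6-N5 bond order of 1.39 at the transition state and a C8-N7 bond order of 1.55.

How far have the four remaining bonds come? C3-C6 has made 51% of its change in bond order, and N5-H5 has made 47% of its change in bond order. C8-C3 has made 34% of its change in bond order, and N7-H5 has made 46% of its change in bond order. The four forming and breaking bonds have made 45% of their change in bond order on average, and the structure has a synchronicity of 0.92 at the transition state. Along the path the bonds change in one stage. The blind forecast that the transition state would be central holds: the transition state is central.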